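`C[BH-:5](C)[O+:2]=[CH:7]c1cccc(F)c1`

On the left of the drawing, B5 bears two methyl groups and H5 and is bonded to O2. O2 is double-bonded to C7, which bears one hydrogen and a phenyl ring with a fluorine meta to C7. The formal charges are minus on B5 and plus on O2. The step as drawn is `C[BH-:5](C)[O+:2]=[CH:7]c1cccc(F)c1>>C[B:5](C)[O:2][CH2:7]c1cccc(F)c1`.

As drawn, from left to right, this step is a hydride shift from boron to carbon in the Lewis adduct of a borane and a carbonyl compound.

What has to change? As drawn, H5-C7 forms, B5-H5 breaks and C7-O2 drops to a single bond. On the right both formal charges are gone.

How high should the climb be? The forecaster reasoned that H5 would be hydridic and that C7 would be hungry for it. The fluorine in the meta position was thought to leave C7 strongly electrophilic. The two methyl groups were expected to make the hydride more available. The hydride should need to swing only a short distance, and no bond should have to break fully before the new one forms. The forecaster concluded that the barrier would be low.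

And how far down should the step go? A charge-separated reactant would be a high-energy arrangement. The forecaster expected strong carbon-hydrogen and boron-oxygen bonds to replace a weaker boron-hydrogen bond and the carbonyl pi bond. Losing the benzylic cation stabilization should cost a little, but the forecaster reasoned that charge neutralization would outweigh it. The forecaster concluded that the reaction would be strongly downhill.

The level is ωB97M-V/def2-TZVP//B3LYP-D3(BJ)/def2-SVP in the gas phase and the energies are given in electronic energy, unless something else is named; a barrier is counted from the reactant at its lowest located minimum.

What is the barrier itself? The calculation has a barrier of 11.9 kcal/mol in electronic energy above the reactant at its lowest located minimum at ωB97M-V/def2-TZVP//B3LYP-D3(BJ)/def2-SVP in the gas phase. The blind forecast of 9.0 kcal/mol for the barrier in electronic energy above the reactant at its lowest located minimum at ωB97M-V/def2-TZVP//B3LYP-D3(BJ)/def2-SVP in the gas phase came out 2.9 kcal/mol too low.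

What do the other kinds of energy make of this saddle point? With zero-point energy included, the count stands at a barrier of 11.1 kcal/mol in electronic energy with zero-point energy above the reactant at its lowest located minimum at ωB97M-V/def2-TZVP//B3LYP-D3(BJ)/def2-SVP in the gas phase. Enthalpy brings a barrier of 10.7 kcal/mol in enthalpy above the reactant at its lowest located minimum at ωB97M-V/def2-TZVP//B3LYP-D3(BJ)/def2-SVP in the gas phase. Harmonic free energy brings a barrier of 11.8 kcal/mol in free energy (harmonic, 1 atm) above the reactant at its lowest located minimum at ωB97M-V/def2-TZVP//B3LYP-D3(BJ)/def2-SVP in the gas phase.

The treatment of low modes after Grimme places each vibration's entropy between that of a harmonic oscillator and that of a free rotor, the softer the vibration the closer to the rotor, while zero-point energy and enthalpy stay harmonic. That treatment yields a barrier of 11.6 kcal/mol in free energy (low modes after Grimme, 1 atm) above the reactant at its lowest located minimum at ωB97M-V/def2-TZVP//B3LYP-D3(BJ)/def2-SVP in the gas phase.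

What does the standard state do? On the molar scale, the harmonic treatment has a barrier of 11.8 kcal/mol in free energy (harmonic, 1 M) above the reactant at its lowest located minimum at ωB97M-V/def2-TZVP//B3LYP-D3(BJ)/def2-SVP in the gas phase. The treatment after Grimme has a barrier of 11.6 kcal/mol in free energy (low modes after Grimme, 1 M) above the reactant at its lowest located minimum at ωB97M-V/def2-TZVP//B3LYP-D3(BJ)/def2-SVP in the gas phase.

From where else can the count start? The path has its own starting point, and there the calculation places a barrier of 11.9 kcal/mol in electronic energy above the minimum at the reactant end of the path at ωB97M-V/def2-TZVP//B3LYP-D3(BJ)/def2-SVP in the gas phase.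

Where does the step lead? The path ends with a -42.8 kcal/mol reaction energy in electronic energy between the minima at the two ends of the path at ωB97M-V/def2-TZVP//B3LYP-D3(BJ)/def2-SVP in the gas phase. Beside it stands a -40.6 kcal/mol reaction energy in electronic energy between the minima at the two ends of the path at B3LYP-D3(BJ)/def2-SVP in the gas phase. The step also shows a -42.8 kcal/mol reaction energy in electronic energy between the separate, relaxed molecules of the two sides at ωB97M-V/def2-TZVP//B3LYP-D3(BJ)/def2-SVP in the gas phase. The blind forecast of -38.0 kcal/mol for the reaction energy in electronic energy between the separate, relaxed molecules of the two sides at ωB97M-V/def2-TZVP//B3LYP-D3(BJ)/def2-SVP in the gas phase came out 4.8 kcal/mol too high.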